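The forecaster came to this step the way a chemist comes to a scheme drawn on a colleague's desk: it could see the two structures, the bonds that change, the level and the medium, and it could see no number from the calculation. The scheme is `C1C[N+:8]([O-:2])=[CH:5]C1.C[C:7](C)=[CH:6]OC(F)(F)F>>C[C:7]1(C)[O:2][N:8]2CCC[C@@H:5]2[C@H:6]1OC(F)(F)F`. As drawn, from left to right, this step is a 1,3-dipolar cycloaddition of a nitrone to an alkene. Partner A is `[O-:2][N+:8]1=[CH:5]CCC1`, which bears O2, C5 and N8, and partner B is `C[C:7](C)=[CH:6]OC(F)(F)F`, which bears C6 and C7.

Read the drawing before anything else. Partner A is a five-membered ring in which N8 carries a formal positive charge, a double bond to C5 and a single bond to O2, and O2 carries the formal negative charge. In partner B, C6 and C7 are joined by a double bond. C7 carries two methyl groups, and C6 carries one hydrogen and a trifluoromethoxy group. Two bonds form, C5-C6 and O2-C7. C5-N8 drops to a single bond, and C6-C7 drops to a single bond. The product has a new five-membered ring made of O2, N8, C5, C6 and C7, and this ring shares N8 and C5 with the old one.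

From this drawing the forecaster reasoned that the trifluoromethyl group would pull on the oxygen at C6. It reasoned that this oxygen would then be a weak donor and the alkene only modestly polarised. The forecaster expected C5 to be the more electrophilic end of the dipole and to reach for C6. It expected C5-C6 to be the shorter of the two new bonds at the transition state. The forecaster judged that the two methyl groups on C7 would keep O2-C7 noticeably longer. It argued that a lower intrinsic strength of the forming carbon-oxygen bond would push the same way, but that premise is mistaken: a carbon-oxygen single bond is typically about as strong as a carbon-carbon one. The forecaster reasoned that those methyl groups would also add to the barrier above the complex. It expected a central transition state, roughly midway along the path.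

Now the calculation. The path has a single stage. At the saddle point the reacting atoms form a ring of five atoms, and the arrangement is exo.

Take the bond from C5 to C6. The optimised structure has C5-C6 at 2.13 Å at the transition state. The forecast of 2.12 Å for C5-C6 came out 0.01 Å too short, which counts as a hit. Now the bond from O2 to C7. The computed geometry has O2-C7 at 2.09 Å. The forecast of 2.40 Å for O2-C7 came out 0.31 Å too long. For scale, the path closes with C5-C6 at 1.54 Å at the product end of the path and O2-C7 at 1.45 Å.

The charges are IAO charges and the bond orders are of Wiberg's kind, in the IAO basis, at B3LYP-D3(BJ)/def2-SVP. How far have the new bonds come? The saddle point carries a C5-C6 bond order of 0.41 at the transition state and an O2-C7 bond order of 0.35. Inside the partners the same structure has a C5-N8 bond order of 1.33, a C6-C7 bond order of 1.42 and an O2-N8 bond order of 1.21. C5-C6 has made 42% of its change in bond order, and O2-C7 has made 38% of its change in bond order. On average the two forming bonds stand at 40% of their change in bond order, alongside a synchronicity of 0.94 at the transition state. The blind forecast that the transition state would be central holds: the saddle point is central.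

What does the step cost? For the energy side, the level is M06-2X/def2-TZVP//B3LYP-D3(BJ)/def2-SVP in the gas phase, the energies are given in free energy (harmonic, 1 atm) and a barrier is counted from the complex of the two partners, unless something else is named. Start with the frontier orbitals, where the calculation places the HOMO of partner A at -5.8 eV at B3LYP-D3(BJ)/def2-SVP and the LUMO of partner A at -0.4 eV at B3LYP-D3(BJ)/def2-SVP. Partner B has the HOMO of partner B at -6.8 eV at B3LYP-D3(BJ)/def2-SVP and the LUMO of partner B at 0.2 eV at B3LYP-D3(BJ)/def2-SVP. The gap from the HOMO of partner B to the LUMO of partner A at B3LYP-D3(BJ)/def2-SVP, 6.4 eV, is larger than the gap from the HOMO of partner A to the LUMO of partner B at B3LYP-D3(BJ)/def2-SVP, 6.0 eV.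

Then comes the price of reshaping the molecules. Partner A takes 15.2 kcal/mol of electronic energy to distort partner A into its transition-state shape at B3LYP-D3(BJ)/def2-SVP in the gas phase. Partner B takes 13.7 kcal/mol of electronic energy to distort partner B into its transition-state shape at B3LYP-D3(BJ)/def2-SVP in the gas phase. Against that stands an electronic interaction energy of -20.8 kcal/mol between the two distorted partners at the transition state at B3LYP-D3(BJ)/def2-SVP in the gas phase.

Over the whole path the calculation has a reaction energy of -15.5 kcal/mol between the minima at the two ends of the path, in free energy (harmonic, 1 atm) at M06-2X/def2-TZVP//B3LYP-D3(BJ)/def2-SVP in the gas phase.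

Now the barrier itself, the number a synthetic chemist looks for. With the saddle point and the minima on both sides kept as optimised at B3LYP-D3(BJ)/def2-SVP, the barrier in free energy (harmonic, 1 atm) above the complex of the two partners in the gas phase comes to 22.3 kcal/mol at B3LYP-D3(BJ)/def2-SVP, 22.6 kcal/mol at B3LYP-D3(BJ)/6-31G(d), 20.2 kcal/mol at PBE0-D3(BJ)/def2-SVP, 22.1 kcal/mol at PBE0-D3(BJ)/def2-TZVP and 25.7 kcal/mol at M06-2X/def2-TZVP. The blind forecast of 23.0 kcal/mol for the barrier in free energy (harmonic, 1 atm) above the complex of the two partners at M06-2X/def2-TZVP//B3LYP-D3(BJ)/def2-SVP in the gas phase came out 2.7 kcal/mol too low.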